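Question: which bonds change in the step `C[S@:9]([CH2:8][C:4](c1cccnc1)=[CH2:5])=[O:1]>>C[S:9][O:1][CH2:5][C:4](c1cccnc1)=[CH2:8]`, and what barrier does the calculation give for it?

As drawn, from left to right, this step is a [2,3]-sigmatropic rearrangement of an allylic sulfoxide or selenoxide (the Mislow-Evans type).

In the reactant `[CH2:5]=[C:4]([CH2:8][S@@:9](C)=[O:1])c1cccnc1`, sulfur S9 carries three groups: a methyl group, the oxygen O1, drawn with a double bond, and the methylene carbon C8. S9 is drawn as a stereocentre with a defined configuration. C8 bears two hydrogens and links S9 to C4. C4 is an alkene carbon: it carries C8, a pyridine ring and, through its double bond, the terminal methylene carbon C5. The six-membered pyridine ring is joined to C4 through a ring carbon that stands one carbon away from the ring nitrogen. The reacting atoms are S9, O1, C5, C4 and C8; the methyl group and the pyridine ring stay attached where they are drawn.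

Two bonds are exchanged across this chain of atoms. C5-O1 forms, joining the oxygen to the terminal methylene carbon, and C8-S9 breaks. C4-C8 rises to a double bond, C5-C4 drops to a single bond, and S9-O1 drops to a single bond. At the saddle point the reacting atoms form a ring of five atoms.

In the product `[CH2:8]=[C:4]([CH2:5][O:1][S:9]C)c1cccnc1`, O1 bridges S9 and C5, and C8 is the new terminal methylene carbon. C4 still bears the pyridine ring, and S9 now carries the methyl group and O1 as its two neighbours.

The geometries come from B3LYP-D3(BJ)/def2-SVP; the barriers, electronic energies in the gas phase, count from the reactant at its lowest located minimum. Between M06-2X/def2-TZVP and ωB97M-V/def2-TZVP this step's barrier moves by +0.7 kcal/mol: from 25.7 kcal/mol to 26.4 kcal/mol. Eight of ten of the 114 steps of its class computed alike show a move between -0.2 kcal/mol and +1.0 kcal/mol, with a median of +0.5 kcal/mol: this step lies inside that span. The class's median move, +0.5 kcal/mol, is small: what counts on a next step of this class computed alike is the allowance: the barrier at M06-2X/def2-TZVP with the median added came within 0.7 kcal/mol of the barrier at ωB97M-V/def2-TZVP in eight of ten or more of these steps. For this step the sum is 26.2 kcal/mol and the barrier at ωB97M-V/def2-TZVP 26.4 kcal/mol: 0.2 kcal/mol apart, within the allowance; taken as it is, the barrier at M06-2X/def2-TZVP misses that at ωB97M-V/def2-TZVP by 0.7 kcal/mol; this step is itself among the 114 steps counted.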